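I start with the reactant as drawn, `[H]/[O+]=C(/[C-:6]=[NH2+])[N:7]([CH2-])[CH:3](C)C`. C3 carries two methyl groups and one hydrogen, so it is the middle carbon of an isopropyl group. C3 is bonded to N7. N7 also carries a methylene carbon with a formal negative charge. The third neighbour of N7 is a central carbon. That carbon is also bonded to an oxygen with a hydrogen and a formal positive charge, and to C6. C6 has a formal negative charge and a double bond to a nitrogen with two hydrogens and a formal positive charge. I count four formal charges, two plus and two minus.

Now the other side, `C=[N:7]/C(O)=[C:6](/N)[CH:3](C)C`. I count no formal charges here. N7 has a double bond to the methylene carbon. The central carbon holds a hydroxyl group and a double bond to C6. C6 carries an amino group, and the isopropyl group is now bonded to C6 through C3.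

Two bonds change. C3-N7 breaks. C3-C6 forms. N7 and C6 are both bonded to the central carbon, so the isopropyl group moves from one neighbour of that carbon to the other.

I have three questions. How many stages does the path have? Where does the transition state lie? Do the two bonds change together or one after the other?

I fix my terms now. Energies are given in electronic energy at B3LYP-D3(BJ)/def2-SVP in the gas phase, unless something else is named, and a barrier is counted from the minimum at the reactant end of the path. Likewise, bond orders are Wiberg bond orders in the IAO basis and charges are IAO charges.

I take the shape of the path to begin with. The path runs in one stage. Next comes the place of the transition state on that path. The transition state comes at 35% of the stretch of the path in which the bonds change, and judged by how far the bond changes have come, the transition state is central.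

I look at C3 and its two partners there, N7 and C6. At 35% of the stretch of the path in which the bonds change the electronic energy at B3LYP-D3(BJ)/def2-SVP in the gas phase is 41.5 kcal/mol above the minimum at the reactant end of the path, with C3-C6 at 2.64 Å (bond order 0.23), C3-N7 at 2.21 Å (0.29). The climb to the transition state comes out as a 41.5 kcal/mol barrier in electronic energy above the minimum at the reactant end of the path at B3LYP-D3(BJ)/def2-SVP in the gas phase, and beside it stands a 47.5 kcal/mol barrier in electronic energy above the minimum at the reactant end of the path at ωB97M-V/def2-TZVP//B3LYP-D3(BJ)/def2-SVP in the gas phase.

Now I ask about the sequence of the two bonds. C3-N7 is half changed at 25% of the stretch of the path in which the bonds change, and C3-C6 is half changed at 58% of that stretch. Along the path C3-C6 lags behind C3-N7.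

I go on along the path and keep my eyes on C3 and its two partners. At 74% of the stretch of the path in which the bonds change the electronic energy at B3LYP-D3(BJ)/def2-SVP in the gas phase is 21.6 kcal/mol above the minimum at the reactant end of the path, with C3-C6 at 2.19 Å (bond order 0.70), C3-N7 at 2.52 Å (0.03). At 74% of that stretch the path is not yet at its end: the energy there lies 71.9 kcal/mol above the minimum at the product end of the path. The step as a whole comes with a -50.3 kcal/mol reaction energy in electronic energy between the minima at the two ends of the path at B3LYP-D3(BJ)/def2-SVP in the gas phase.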